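Take the step `CCC[S:8][O:7][CH2:3][C:1]#[C:6]C(F)(F)F>>CCC[S@@:8](=[O:7])[C:6](C(F)(F)F)=[C:1]=[CH2:3]` and ask which bonds have to be made and broken between its labelled atoms. The step drawn here, read from left to right, is a [2,3]-sigmatropic rearrangement of a propargylic sulfenate to an allenyl sulfoxide. C6-S8 is the bond to be made, and C3-O7 is the bond to be broken. What do these four atoms look like in the reactant? Start at the sulfur: S8 carries a propyl chain and is joined by a single bond to O7. O7 is joined to the methylene carbon C3, and C3 is joined by a single bond to C1. C1 and C6 share the triple bond, and C6 bears the trifluoromethyl group. Read along that chain and you pass S8, O7, C3, C1 and C6 in turn: the sulfur and the carbon it has to bond to stand at its two ends. What happens to the bonds in between? O7-S8 rises to a double bond. C1-C3 rises to a double bond. C6-C1, a triple bond in the reactant, is a double bond in the product. At the saddle point the reacting atoms form a ring of five atoms. And what is new in the product? S8 now bears C6 and a doubly bonded oxygen beside its propyl chain, and it is drawn with a defined configuration. C1 stands between two double bonds, with C3 as a methylene end that has lost its oxygen. The propyl chain and the trifluoromethyl group have no bond on the list of changes. Barriers from the reactant at its lowest located minimum, in electronic energy, in the gas phase, on geometries optimised at B3LYP-D3(BJ)/def2-SVP. The barrier of this step: 18.2 kcal/mol at M06-2X/def2-TZVP; 15.5 kcal/mol at ωB97M-V/def2-TZVP; the move, -2.7 kcal/mol. Of its class 65 steps are computed alike: for them that move has a median of -1.8 kcal/mol, and eight of ten lie between -2.5 kcal/mol and -1.5 kcal/mol: this step lies under the lower end of that span. The barrier at M06-2X/def2-TZVP with the class's median added came within 0.7 kcal/mol of the barrier at ωB97M-V/def2-TZVP in eight of ten or more of these steps: allow for as much on a next step of the class. For this step the sum did not come within the allowance: 16.4 kcal/mol, 0.9 kcal/mol from its barrier at ωB97M-V/def2-TZVP; without the median added the miss is 2.7 kcal/mol; this step is one of the 65 steps counted.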